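Read the groups off the reacting atoms in this reaction as drawn: `O=S(=O)(c1ccccc1)[CH:2]=[N+:1]=[N-:8].CO[C:5]#[CH:4]>>CO[C:5]1=[CH:4][C@H:2](S(=O)(=O)c2ccccc2)[N:1]=[N:8]1`. As drawn, from left to right, this step is a 1,3-dipolar cycloaddition of a diazo compound to an alkyne.

What sits on the diazo carbon? In `[N-:8]=[N+:1]=[CH:2]S(=O)(=O)c1ccccc1`, C2 bears one hydrogen and a phenylsulfonyl group, attached through its sulfur atom, and that sulfur also holds two oxygens and the phenyl ring. Next to C2 stands N1, which carries the formal positive charge, and at the end of the chain stands N8, with the formal negative charge. And the other partner? `[CH:4]#[C:5]OC` is a terminal alkyne: C4 bears a hydrogen, and C5 bears a methoxy group, attached through its oxygen.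

Which atoms meet? The labels tell you. Two bonds form, C2-C4 and N8-C5. You can see what that means for the groups: the carbon with the phenylsulfonyl group is joined to the alkyne carbon with the hydrogen, and the terminal nitrogen is joined to the alkyne carbon with the methoxy group.

What happens to the bonds already there? C2-N1 drops to a single bond. C4-C5, a triple bond in the alkyne, drops to a double bond.

What is new in the product? The two molecules have become one ring of five atoms, with no formal charges left. C2 now bears its hydrogen and the phenylsulfonyl group, and it is drawn as a stereocentre. C4 bears its hydrogen, and C5 bears its methoxy group. The phenyl ring and the methyl group take no part in these bond changes.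

Geometries from B3LYP-D3(BJ)/def2-SVP; on them electronic energies in the gas phase, barriers from the separated molecules. This step's barrier is 11.8 kcal/mol at B3LYP-D3(BJ)/def2-SVP and 18.9 kcal/mol at ωB97M-V/def2-TZVP: it moves by +7.1 kcal/mol. Its class, 226 steps computed alike, has a median of +3.7 kcal/mol for that change, with eight of ten from +2.8 kcal/mol to +6.4 kcal/mol: this step lies over the upper end of that span. A next step of this class computed alike: its barrier at B3LYP-D3(BJ)/def2-SVP plus the class's median, give or take 2.7 kcal/mol, is what to expect at ωB97M-V/def2-TZVP: it held in eight of ten or more of these steps. Tried on this step: 15.5 kcal/mol expected, 18.9 kcal/mol found at ωB97M-V/def2-TZVP: off by 3.4 kcal/mol, outside the allowance.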